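`FC(F)(F)[C:3]1=[C:4](C(F)(F)F)[C@@:8]2(C3OCCO3)O[C@@H:2]1[CH:9]=[CH:7]2`

The reactant is a bicycle in which an oxygen bridge joins the bridgehead carbons C2 and C8. C8 carries a dioxolane ring and C2 carries a hydrogen. Next to them, C3 and C4 share a double bond and each bears a trifluoromethyl group, while C7 and C9 share the other double bond and each bears a hydrogen. C8 is bonded to C4 and C7, and C2 is bonded to C3 and C9. The reaction as drawn is `FC(F)(F)[C:3]1=[C:4](C(F)(F)F)[C@@:8]2(C3OCCO3)O[C@@H:2]1[CH:9]=[CH:7]2>>FC(F)(F)[c:3]1[c:4](C(F)(F)F)[c:8](C2OCCO2)o[cH:2]1.[CH:7]#[CH:9]`. Two bonds break, C8-C7 and C2-C9. C7 and C9 leave as `C#C`, and `FC(F)(F)[c:3]1[cH:2]o[c:8](C2OCCO2)[c:4]1C(F)(F)F` remains, with the oxygen, C2, C3, C4 and C8 in its five-membered ring. The step drawn here, read from left to right, is a retro-Diels-Alder loss of an alkyne from a 7-oxanorbornadiene to a furan.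

From the structures one would expect both bonds to break in a single stage through one transition state. The forecaster expected C8-C7 to change before C2-C9. It reasoned that positive or radical character at C8 should be stabilised by the ring oxygen and, mistakenly, by the acetal oxygens, which a saturated carbon keeps out of conjugation with C8. On that premise, C2 should give less such help. The saddle point would sit in the middle of the path, with both bonds clearly stretched. The forecaster reasoned that a fragmentation forming a furan should be easier than those of all-carbon bicycles; it reasoned too that bare acetylene should be a poor leaving partner. It expected the trifluoromethyl groups to weaken the donor character of the forming furan slightly. It judged the height of the barrier from these points.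

For the path itself, the level is B3LYP-D3(BJ)/def2-SVP in the gas phase and the energies are given in electronic energy, unless something else is named; a barrier is counted from the minimum at the reactant end of the path. Throughout, by bond order is meant the Wiberg bond order in the IAO basis. The bonds to watch are C8-C7 and C2-C9: at 2% of the stretch of the path in which the bonds change the electronic energy at B3LYP-D3(BJ)/def2-SVP in the gas phase is 6.6 kcal/mol above the minimum at the reactant end of the path, with C8-C7 at 1.67 Å (bond order 0.89), C2-C9 at 1.63 Å (0.92).

Where does the transition state lie? The transition state comes at 52% of the stretch of the path in which the bonds change. The same two bonds, C8-C7 and C2-C9, stand as follows there: at 52% of the stretch of the path in which the bonds change the electronic energy at B3LYP-D3(BJ)/def2-SVP in the gas phase is 37.1 kcal/mol above the minimum at the reactant end of the path, with C8-C7 at 2.14 Å (bond order 0.38), C2-C9 at 2.14 Å (0.39). The climb to this saddle point comes out as a 37.1 kcal/mol barrier in electronic energy above the minimum at the reactant end of the path at B3LYP-D3(BJ)/def2-SVP in the gas phase. Beside it stands a 41.9 kcal/mol barrier in electronic energy above the minimum at the reactant end of the path at ωB97M-V/def2-TZVP//B3LYP-D3(BJ)/def2-SVP in the gas phase. The blind forecast of 30.0 kcal/mol for the barrier in electronic energy above the minimum at the reactant end of the path at B3LYP-D3(BJ)/def2-SVP in the gas phase lies 7.1 kcal/mol under the calculated value. For the place of the saddle point, the blind forecast that the transition state would be central holds: judged by how far the bond changes have come, the transition state is central.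

Do C8-C7 and C2-C9 change one after the other? The forecast that C8-C7 would change before C2-C9 along the path does not hold: along the path C8-C7 and C2-C9 change together. In the calculation, C8-C7 reaches half of its change at 45% of the stretch of the path in which the bonds change, and C2-C9 reaches half of its change at 45% of that stretch. The blind forecast that the path would run in one stage holds: the path runs in one stage.

At 52% of the stretch of the path in which the bonds change the path is not yet at its end: the energy there lies 27.2 kcal/mol above the minimum at the product end of the path. The step has a reaction energy in electronic energy between the minima at the two ends of the path at B3LYP-D3(BJ)/def2-SVP in the gas phase that comes to 9.9 kcal/mol.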